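I start with the ring of atoms in which the bonds change, and the step as drawn is `CO[C:3]([CH:8]=[CH2:1])=[CH2:9].N#C[C:6]#[CH:5]>>CO[C:3]1=[CH:8][CH2:1][C:6](C#N)=[CH:5][CH2:9]1`. At the transition state the reacting atoms form a ring of six atoms: C1, C8, C3, C9, C5 and C6.

C1 and C9 are the two carbon ends of `[CH2:1]=[CH:8][C:3](=[CH2:9])OC`. C6 and C5 are the two alkyne carbons of `[CH:5]#[C:6]C#N`. The methoxy group stands on C3, and the cyano group stands on C6. Two bonds form: C1-C6 and C9-C5. C8-C3 rises to a double bond. C1-C8 drops to a single bond. C3-C9 drops to a single bond. C6-C5 is drawn triple on the left and double on the right. I commit to that bookkeeping and move on.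

As drawn, from left to right, this step is a Diels-Alder reaction with an alkyne as the dienophile.

Now the energy. The saddle point and the minima on both sides were optimised at B3LYP-D3(BJ)/def2-SVP, and every other level is a single point on those geometries. How high is the barrier at the level of the geometries? What does each other level do to that number? And what reaction energy does each level give?

The level is B3LYP-D3(BJ)/def2-SVP in the gas phase, the energies are given in electronic energy and a barrier is counted from the separated molecules, unless something else is named.

I take the shifts one at a time. I begin with the level whose name differs only in the basis set. From B3LYP-D3(BJ)/def2-SVP to B3LYP-D3(BJ)/def2-TZVP//B3LYP-D3(BJ)/def2-SVP the barrier, counted from the separated molecules, rises by 2.4 kcal/mol; both barriers are in electronic energy in the gas phase. Now I swap the name in front and keep the basis set of the geometries. From B3LYP-D3(BJ)/def2-SVP to PBE0-D3(BJ)/def2-SVP//B3LYP-D3(BJ)/def2-SVP the barrier, counted from the separated molecules, falls by 1.9 kcal/mol; both barriers are in electronic energy in the gas phase. The same name comes next with the other basis set. From B3LYP-D3(BJ)/def2-SVP to PBE0-D3(BJ)/def2-TZVP//B3LYP-D3(BJ)/def2-SVP the barrier, counted from the separated molecules, moves by 0.3 kcal/mol: the two values count as about the same; both barriers are in electronic energy in the gas phase. Two names remain. From B3LYP-D3(BJ)/def2-SVP to M06-2X/6-31G(d)//B3LYP-D3(BJ)/def2-SVP the barrier, counted from the separated molecules, rises by 3.9 kcal/mol; both barriers are in electronic energy in the gas phase. I finish the shifts here: from B3LYP-D3(BJ)/def2-SVP to ωB97X-D/def2-SVP//B3LYP-D3(BJ)/def2-SVP the barrier, counted from the separated molecules, rises by 4.4 kcal/mol; both barriers are in electronic energy in the gas phase.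

Now the barriers themselves, in the same order. My starting point is a 13.4 kcal/mol barrier in electronic energy above the separated molecules at B3LYP-D3(BJ)/def2-SVP in the gas phase. Next I write down a 15.8 kcal/mol barrier in electronic energy above the separated molecules at B3LYP-D3(BJ)/def2-TZVP//B3LYP-D3(BJ)/def2-SVP in the gas phase. Then comes an 11.5 kcal/mol barrier in electronic energy above the separated molecules at PBE0-D3(BJ)/def2-SVP//B3LYP-D3(BJ)/def2-SVP in the gas phase. I add a 13.1 kcal/mol barrier in electronic energy above the separated molecules at PBE0-D3(BJ)/def2-TZVP//B3LYP-D3(BJ)/def2-SVP in the gas phase. The calculation also yields a 17.3 kcal/mol barrier in electronic energy above the separated molecules at M06-2X/6-31G(d)//B3LYP-D3(BJ)/def2-SVP in the gas phase. I close this series with a 17.8 kcal/mol barrier in electronic energy above the separated molecules at ωB97X-D/def2-SVP//B3LYP-D3(BJ)/def2-SVP in the gas phase.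

Now the reaction energies, still in that order. I begin with a reaction energy that comes to -68.9 kcal/mol in electronic energy between the separate, relaxed molecules of the two sides at B3LYP-D3(BJ)/def2-SVP in the gas phase. Next stands a reaction energy that comes to -62.6 kcal/mol in electronic energy between the separate, relaxed molecules of the two sides at B3LYP-D3(BJ)/def2-TZVP//B3LYP-D3(BJ)/def2-SVP in the gas phase. Then I note a reaction energy that comes to -79.7 kcal/mol in electronic energy between the separate, relaxed molecules of the two sides at PBE0-D3(BJ)/def2-SVP//B3LYP-D3(BJ)/def2-SVP in the gas phase. After that comes a reaction energy that comes to -74.4 kcal/mol in electronic energy between the separate, relaxed molecules of the two sides at PBE0-D3(BJ)/def2-TZVP//B3LYP-D3(BJ)/def2-SVP in the gas phase. I write down a reaction energy that comes to -72.0 kcal/mol in electronic energy between the separate, relaxed molecules of the two sides at M06-2X/6-31G(d)//B3LYP-D3(BJ)/def2-SVP in the gas phase. The series ends with a reaction energy that comes to -75.8 kcal/mol in electronic energy between the separate, relaxed molecules of the two sides at ωB97X-D/def2-SVP//B3LYP-D3(BJ)/def2-SVP in the gas phase.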